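In the reaction as drawn, `C[Si](C)(C)[C:5]#[N+:8][O-:4].C[C:7]1=[CH:3]C1>>C[Si](C)(C)[C:5]1=[N:8][O:4][C@@H:3]2C[C@:7]12C`, a trimethylsilyl group sits on C5 and a methyl group on C7, while C3 carries one hydrogen. The step drawn here, read from left to right, is a 1,3-dipolar cycloaddition of a nitrile oxide to an alkene. The left side holds two molecules. One, `C[Si](C)(C)[C:5]#[N+:8][O-:4]`, is trimethylsilyl nitrile oxide, a chain of C5, N8 and O4 with a triple bond between C5 and N8, a formal positive charge on N8 and a formal negative charge on O4. The other, `C[C:7]1=[CH:3]C1`, is methylcyclopropene: a three-membered ring whose double bond joins C7 and C3, closed by an unlabelled methylene carbon. The right side holds one molecule, `C[C@:7]12C[C@H:3]1[O:4][N:8]=[C:5]2[Si](C)(C)C`, a bicyclic structure that carries no formal charges. Two bonds form, C5-C7 and O4-C3. C5, N8, O4, C3 and C7 now make up a five-membered ring, which shares the C7-C3 edge with the three-membered ring. No bond is gone outright. C7-C3 drops to a single bond, and C5-N8, triple on the left, is a double bond on the right. O4, terminal on the left, is a ring oxygen on the right, bonded to N8 and C3. C7 on the right has four carbon neighbours: the methyl carbon, the methylene carbon, C3 and C5. C3 and C7 are stereocentres in the product, each with its configuration drawn. Each reaction energy is taken between the separate, relaxed molecules of the two sides; the comparison is of electronic energies in the gas phase; the geometries come from B3LYP-D3(BJ)/def2-SVP and stay the same at both levels. At B3LYP-D3(BJ)/def2-SVP this step's reaction energy is -52.0 kcal/mol; at ωB97M-V/def2-TZVP it is -57.3 kcal/mol; that is a shift of -5.3 kcal/mol. For this class (1,539 counted steps), the median shift is -7.2 kcal/mol, with eight of ten between -9.6 kcal/mol and -5.8 kcal/mol; this step is among those counted and lies over that span. On a further step of the class, take 7.2 kcal/mol off its reaction energy at B3LYP-D3(BJ)/def2-SVP to estimate the one at ωB97M-V/def2-TZVP; 2.4 kcal/mol is the margin, as far as that span reaches from the median; it is the shift's spread that the margin measures: how near either level comes to the true value is another matter. Worked on this step, -52.0 kcal/mol less 7.2 kcal/mol makes -59.2 kcal/mol; the value computed at ωB97M-V/def2-TZVP is -57.3 kcal/mol; the two values lie 1.9 kcal/mol apart, inside the margin; since the margin is the span's longer side, a step beyond the end nearer the median can still lie inside it.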